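The forecaster reasoned that two events belong to one closure here. It pictured the imine nitrogen attacking the formyl carbon while the formyl hydrogen shifts to the imine carbon. Let us put the structures on the board and see what we can read for ourselves.

The reactant is `[H]/[N:7]=[CH:8]/NN(O)[CH:4]=O`, an open chain. The product is `O=[C:4]1N(O)N[CH2:8][NH:7]1`, a ring of five atoms. Between the two drawings N7-C4 forms, which closes that ring. C8-H4 forms as well, and C4-H4 breaks. C8-N7 is drawn double in the reactant and drops to a single bond in the product. The four reacting atoms, H4, C4, N7 and C8, make up a ring of four atoms at the saddle point.

Now the forecaster's argument on the cost. The forecaster thought that a hydrogen moving between two carbons in a cyclic array should be intrinsically expensive, because bonds between carbon and hydrogen would carry no polarity to help. It reasoned that the hydrogen would have to sit in a bent, partially bonded arrangement. It thought the nitrogen next to C4 would blunt the electrophilic character of that carbon. From this the forecaster concluded that the barrier should be the one it judged typical of such hydrogen shifts with a carbon-nitrogen bond made alongside.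

On geometry, the forecaster expected the hydrogen to sit roughly between its two carbons, with the new bond to C8 expected somewhat beyond a normal carbon-hydrogen length. It expected the new bond between N7 and C4 to be long, because it thought attack on an amide-like carbonyl would be the slower partner of the hydrogen motion. With both bonds partly made, the forecaster judged that the transition state would be central.

We turn to the calculation, geometry before energy. The saddle point shows 1.80 Å for C8-H4 and 1.51 Å for N7-C4 and 1.65 Å for C4-H4 at the transition state. A word on definitions before we go to bond orders: charges are IAO charges and bond orders are Wiberg bond orders in the IAO basis, at B3LYP-D3(BJ)/def2-SVP on the data set's geometries. The calculation gives a C8-H4 bond order of 0.31 at the transition state, an N7-C4 bond order of 0.84 and a C4-H4 bond order of 0.33. For the former double bond it gives a C8-N7 bond order of 1.16. On how far each has come: C8-H4 has made 33% of its change in bond order, and N7-C4 has made 60% of its change in bond order. For the breaking bond, C4-H4 has made 62% of its change in bond order. Over the set, on average the three forming and breaking bonds stand at 52% of their change in bond order. The hydrogen in the four-membered ring carries -0.26 e on H4, and the carbon it leaves carries 0.43 e on C4.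

How high does this saddle point stand? The convention we use: barriers are counted from the reactant as the data set optimised it on its own; unless something else is named they are given in electronic energy, in the gas phase, at B3LYP-D3/TZVP. The energies are the RGD1 data set's own, at B3LYP-D3/TZVP; the set assigned the saddle point to this reaction with a trained classifier and reports no path followed from it at a DFT level; bond orders and charges are ours, at B3LYP-D3(BJ)/def2-SVP on the data set's geometries. The calculation gives a barrier of 76.1 kcal/mol in electronic energy at B3LYP-D3/TZVP in the gas phase (above the reactant as the data set optimised it on its own). Between the two sides it gives a -5.1 kcal/mol reaction energy in electronic energy at B3LYP-D3/TZVP in the gas phase (between the molecules of the two sides, each as the data set optimised it on its own). For the way back it gives a reverse barrier in electronic energy at B3LYP-D3/TZVP in the gas phase (above the product as the data set optimised it on its own) that comes to 81.2 kcal/mol.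

Now we go item by item. On the barrier: the blind forecast of 45.0 kcal/mol for the barrier in electronic energy at B3LYP-D3/TZVP in the gas phase (above the reactant as the data set optimised it on its own) was 31.1 kcal/mol too low. On the bond to the hydrogen: the blind forecast of 1.40 Å for C8-H4 at the transition state was 0.40 Å too short. On the ring-closing bond: the forecast of 1.80 Å for N7-C4 was 0.29 Å too long. On the position of the saddle point: the blind forecast that the transition state would be central holds: this is a central transition state.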